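`C[S@@:9](=[O:5])[C@@:6](C)(CCc1ccco1)[CH3:2]`

The bonds to be made and broken among H2, O5, C2, C6 and S9 can be read from the reaction as drawn, `C[S@@:9](=[O:5])[C@@:6](C)(CCc1ccco1)[CH3:2]>>C[S:9][OH:5].C[C:6](CCc1ccco1)=[CH2:2]`. As drawn, from left to right, this step is a sulfoxide syn elimination.

On the left stands one molecule, the sulfoxide `C[S@@](=O)C(C)(C)CCc1ccco1`. Its sulfur, S9, carries a methyl group, the oxygen O5 through a double bond, and the carbon C6. C6 carries S9, a methyl group, the methyl carbon C2, and a two-carbon chain that ends at a furan, a five-membered ring with one oxygen. H2 is one of the three hydrogens on C2. On the right stand two molecules. One is the sulfenic acid `C[S:9][OH:5]`, with a methyl group on S9 and a hydroxyl group made up of O5 and the former H2. The other is the alkene `[CH2:2]=[C:6](C)CCc1ccco1`, with C2 as the methylene end of the double bond and C6 as the inner carbon, bearing a methyl group and the furan chain. H2-O5 forms, and H2-C2 breaks: H2 passes from C2 to O5. C6-S9 breaks. C2-C6 rises to a double bond. The sulfur-oxygen bond is drawn double in the sulfoxide and single in the sulfenic acid.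

The energies are electronic, in the gas phase; one set of geometries, optimised at B3LYP-D3(BJ)/def2-SVP, serves both levels; reaction energies are differences between the separate, relaxed molecules of the two sides. The reaction energy of this step is 13.8 kcal/mol at B3LYP-D3(BJ)/def2-SVP, 17.8 kcal/mol at ωB97M-V/def2-TZVP; that is a shift of +4.0 kcal/mol. Among the 87 steps counted for this class, the shift has its median at +6.2 kcal/mol; +4.6 kcal/mol to +7.3 kcal/mol holds eight of ten; this step is among those counted and lies under that span. On a further step of the class, add 6.2 kcal/mol to its reaction energy at B3LYP-D3(BJ)/def2-SVP to estimate the one at ωB97M-V/def2-TZVP, with a margin of 1.6 kcal/mol, that span's farthest reach from its median; such a margin covers the move from one level to the other and says nothing of the error left at the second. This step by the rule: 13.8 kcal/mol plus 6.2 kcal/mol comes to 20.0 kcal/mol, where ωB97M-V/def2-TZVP gives 17.8 kcal/mol, 2.2 kcal/mol away, outside the margin.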